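Problem. Take the rearrangement `C[CH:7]([NH:2]N)[CH2:3][O:1]N>>C[CH:7]([O:1]N)[CH2:3][NH:2]N`, in which a hydrazinyl group and an aminooxy group on neighbouring carbons swap places. What follows is electronic energy at B3LYP-D3/TZVP in the gas phase wherever nothing else is named, with each barrier counted from the reactant as the data set optimised it on its own. Bond orders and charges are ours, at B3LYP-D3(BJ)/def2-SVP on the geometries of the RGD1 data set; the energies are that set's own, at B3LYP-D3/TZVP; the set assigned the saddle point to this reaction with a trained classifier, and it reports no path followed from it at a DFT level. The data set lists this step in the opposite direction: the side told here as the reactant is the one that it lists as the product, and the barrier told here is counted from the data set's own energies of the saddle point and of that side. How high is the barrier, and of the two breaking bonds C3-O1 and C7-N2, which is further along at the transition state?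

Solution. Read the reactant `C[CH:7]([NH:2]N)[CH2:3][O:1]N` against the product `C[CH:7]([O:1]N)[CH2:3][NH:2]N`. In the reactant, C7 is the carbon that carries the methyl group, and it holds the hydrazine nitrogen N2. Its neighbour C3 is a methylene carbon that holds the oxygen O1, which in turn carries an amino group. In the product the two substituents have changed carbons: O1 is bonded to C7 and N2 is bonded to C3. The bond between C7 and C3 is there on both sides, and so are the bonds from N2 and from O1 to their outer nitrogens.

That fixes the list of changes. C7-N2 breaks and C3-O1 breaks. C7-O1 forms and C3-N2 forms. The four reacting atoms C7, N2, C3 and O1 make a ring of four atoms at the saddle point. Both heteroatoms then sit between the same two carbons, and the open questions are these. Where do N2 and O1 stand between C7 and C3? How much bonding does each of the four contacts hold? What does the swap cost?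

For the distances, the saddle point shows C7-N2 at 1.73 Å and C3-O1 at 2.22 Å and C7-O1 at 2.41 Å and C3-N2 at 1.67 Å at the transition state. The nitrogen and the oxygen can also be set side by side in terms of bonding, and for that a definition is needed: bond orders are Wiberg bond orders in the IAO basis and charges are IAO charges, at B3LYP-D3(BJ)/def2-SVP on the data set's geometries. For the two bonds that break, the bond order of C7-N2 at the transition state, 0.62, is larger than that of C3-O1, 0.19. For the two bonds that form, the bond order of C7-O1 at the transition state, 0.13, is smaller than that of C3-N2, 0.67.

How far has each breaking bond come, as a share of its own change between reactant and product? The calculation gives two shares: C3-O1 has made 82% of its change in bond order at the transition state, and C7-N2 has made 40% of its change in bond order. This answers the second part of the problem: C3-O1 is further along than C7-N2 at the transition state. What does the oxygen carry while it holds these two contacts? The calculation gives a charge of -0.67 e on O1 at the transition state.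

Now the height. Two single bonds are given up and two of the same kinds are made, within a ring of four atoms. For this the calculation gives a barrier of 76.0 kcal/mol in electronic energy at B3LYP-D3/TZVP in the gas phase (above the reactant as the data set optimised it on its own). The two sides are isomers with the same set of bond types, which raises the question of how they compare in energy. The calculation gives a -0.4 kcal/mol reaction energy in electronic energy at B3LYP-D3/TZVP in the gas phase (between the molecules of the two sides, each as the data set optimised it on its own). For the back reaction it gives a reverse barrier of 76.5 kcal/mol in electronic energy at B3LYP-D3/TZVP in the gas phase (above the product as the data set optimised it on its own).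

Answer: a barrier of 76.0 kcal/mol in electronic energy at B3LYP-D3/TZVP in the gas phase (above the reactant as the data set optimised it on its own); C3-O1 further along than C7-N2 at the transition state.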